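Start with the drawing: `Br/[CH:2]=[CH:7]/[CH:6]=[CH2:8].Fc1cc(F)cc(C[CH:5]=[O:4])c1>>Fc1cc(F)cc(C[C@H:5]2[CH2:8][CH:6]=[CH:7][C@@H:2](Br)[O:4]2)c1`. The bromine sits on C2, one end of the diene, and C2 takes on a new bond to O4. The other diene end, C8, is a methylene end that bonds to C5. C5 is the aldehyde carbon, bonded to O4 and to a methylene that carries a difluorophenyl ring. Two bonds form, C8-C5 and C2-O4, and the product is a six-membered ring holding O4. In the other member the diene is `[CH2:8]=[CH:6]/[CH:7]=[CH:2]/C`, with a methyl group on C2 in place of the bromine, and the aldehyde `O=CCc1cc(F)cc(F)c1` stays as it is. The one change stands directly on a reacting atom.

The forecaster reasoned that positive charge would build at C2 during the cycloaddition. It thought a methyl group would ease that charge and make the diene a stronger donor. Bromine was thought to pull electron density away from the diene and make it a poorer nucleophile. The forecaster expected the methyl member to have the lower barrier and guessed a size for the gap.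

Energies are given in electronic energy at ωB97M-V/def2-TZVP//B3LYP-D3(BJ)/def2-SVP in the gas phase and a barrier is counted from the separated molecules, unless something else is named. On the order of the two members, the blind forecast that the methyl member would have the lower barrier holds: the barrier in electronic energy above the separated molecules at ωB97M-V/def2-TZVP//B3LYP-D3(BJ)/def2-SVP in the gas phase for the bromo member, 22.1 kcal/mol, is higher than that for the methyl member, 19.7 kcal/mol. The blind forecast of 3.0 kcal/mol for the gap by which the methyl member would lie below the other, both barriers taken in electronic energy above the separated molecules at ωB97M-V/def2-TZVP//B3LYP-D3(BJ)/def2-SVP in the gas phase, came out 0.6 kcal/mol too large, which counts as a hit. For the swap on C2, the barrier in electronic energy above the separated molecules at ωB97M-V/def2-TZVP//B3LYP-D3(BJ)/def2-SVP in the gas phase of the bromo member lies 2.4 kcal/mol above that of the methyl member.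

Now each transition state. The group stands on C2. The bond to ask about is C2-O4, which closes on that carbon. The bond orders are of Wiberg's kind, in the IAO basis, at B3LYP-D3(BJ)/def2-SVP. For this bond, the share of its change in bond order that C2-O4 has made at the transition state of the methyl member, 31%, is larger than that at the transition state of the bromo member, 25%. Then C8-C5, the other new bond: C8-C5 at the transition state of the methyl member, 1.98 Å, is longer than that bond at the transition state of the bromo member, 1.92 Å. On the two remaining measures, the two members are about the same in the C2-O4 distance and the share of its change in bond order that C8-C5 has made, all at the transition state.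

Inside each member, at the transition state of the methyl member, C2-O4 is less advanced than C8-C5, and at the transition state of the bromo member, C2-O4 is less advanced than C8-C5.

As for where the step ends, the reaction energy in electronic energy between the separate, relaxed molecules of the two sides at ωB97M-V/def2-TZVP//B3LYP-D3(BJ)/def2-SVP in the gas phase for the bromo member, -32.5 kcal/mol, is lower than that for the methyl member, -30.5 kcal/mol. One more pair of barriers closes these notes: the barrier in electronic energy above the separated molecules at B3LYP-D3(BJ)/def2-SVP in the gas phase for the methyl member, 13.1 kcal/mol, is lower than that for the bromo member, 15.8 kcal/mol.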